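`C[N:5]=[N+:4]=[N-:2].COC(=O)C[C:6]#[C:7]C>>COC(=O)C[c:6]1[n:2][n:4][n:5](C)[c:7]1C`

`C=C[N:5]=[N+:4]=[N-:2].COC(=O)C[C:6]#[C:7]C>>C=C[n:5]1[n:4][n:2][c:6](CC(=O)OC)[c:7]1C`

The pair shown is made of two reactions of a single class: from left to right as drawn, a 1,3-dipolar cycloaddition of an azide to an alkyne each time.

The single change between the two structures is the group on N5: a methyl group in the methyl member, a vinyl group in the vinyl member. On the left-hand side of each reaction stand two separate molecules. One is the azide, a chain of N5, N4 and N2 with a formal positive charge on N4 and a formal negative charge on N2. The other is an alkyne whose triple bond C7-C6 carries a methyl group on C7 and a methylene group leading to a methyl ester on C6. On the right-hand side stands one molecule, a triazole with a ring of five atoms: C6, N2, N4, N5 and C7. Two bonds are new there, N5-C7 and N2-C6. No bond between labelled atoms is gone, and the formal charges are absent. C7-C6, N5-N4 and N4-N2 are all ring bonds on the right-hand side. The varied group is bonded to the azide end N5 on the left-hand side and to the ring atom N5 on the right-hand side. In both members it therefore sits directly on an atom of the new bond N5-C7.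

The reaction energies compared are electronic ones, from the single level B3LYP-D3(BJ)/def2-SVP; the structures of reactants and products were optimised once, in the gas phase, and both media use them; both reaction energies are defined alike: the difference between the separate, relaxed molecules of the two sides, with the left-hand side subtracted; a difference of 1.0 kcal/mol or less is too close to call; above that, the lower reaction energy is the more negative or less positive one.

For the reaction energy in the gas phase the calculation returns -76.7 kcal/mol for the methyl member and -73.0 kcal/mol for the vinyl member; the methyl member's reaction energy is the lower of the two, by 3.7 kcal/mol.

The reaction energies in a conductor-like polarizable continuum model of toluene are -77.1 kcal/mol (the methyl member) and -73.3 kcal/mol (the vinyl member); the difference comes to 3.8 kcal/mol, and the lower value belongs to the methyl member.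

The difference, the vinyl member's reaction energy less the methyl member's, is what a formal exchange would cost or give: the vinyl member's reaction forwards together with the methyl member's backwards.

The shifts from the gas phase to the conductor-like model of toluene are -0.4 kcal/mol (the methyl member) and -0.3 kcal/mol (the vinyl member); the difference reads +3.7 kcal/mol in the gas phase and +3.8 kcal/mol in the conductor-like model of toluene and so changes by 0.1 kcal/mol.

In this class, where 420 pairs of 327 reactions are counted, the median shift of a reaction energy is 0.6 kcal/mol in size, the median change of a difference 0.2 kcal/mol; eight in ten differences change by 0.6 kcal/mol or less; a lower member is named in the gas phase in 264 pairs; in the conductor-like model of toluene that member stays lower in 237, gives way in none, and the call is too close in 27; that count includes this pair.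

In the case of one more pair from this class, carry the difference in the gas phase over unchanged; eight times out of ten the difference in the conductor-like model of toluene lies within 0.6 kcal/mol of that; the ranking is kept in 237 of 264 ranked pairs; single reaction energies are shifted at least twice as much, 0.6 kcal/mol against 0.2 kcal/mol in the median; the 0.6 kcal/mol reflects how the differences scatter, not how accurate the continuum model is.

This pair's own difference changes by 0.1 kcal/mol between the two settings, within the rule's 0.6 kcal/mol; the ranking is the same both times: the methyl member lies lower in the gas phase and in the conductor-like model of toluene.

How often such an estimate holds was counted on some computed cases of the class; for further cases it may hold less often.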